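`CC(C)(C)[C@@H:7]1[CH:8]=[CH:2][CH2:4][S@:3](=O)[O:1]1`

A: In the ring, a tert-butyl group sits on C7, and C7 carries the ring oxygen O1. Next to C7 stands C8, double-bonded to C2. The methylene C4 links C2 to S3, and S3 bears O1 and a second oxygen, which closes a ring of six atoms.

B: What happens to it?

A: The reaction as drawn is `CC(C)(C)[C@@H:7]1[CH:8]=[CH:2][CH2:4][S@:3](=O)[O:1]1>>CC(C)(C)/[CH:7]=[CH:8]\[CH:2]=[CH2:4].O=[S:3]=[O:1]`.

B: And its class?

A: As drawn, from left to right, this step is a retro-hetero-Diels-Alder loss of sulfur dioxide from a sultine to a diene.

B: Which bonds change?

A: C4-S3 breaks and C7-O1 breaks. C4-C2 rises to a double bond, and C8-C7 rises to a double bond. C2-C8 drops to a single bond, and O1-S3 rises to a double bond.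

B: What would one expect for the barrier from the structures alone?

A: The forecaster reasoned that the sulfur-oxygen-carbon ester link was weak and polar. The forecaster expected that freeing the tert-butyl group from the ring should lower the barrier.

B: And for the reaction energy?

A: The forecaster judged that two strong bonds would be lost for new pi bonding and conjugation alone. It thought the released small molecule stable and the diene helped by conjugation. The forecaster expected an uphill step in electronic energy, with the cis diene adding a cost.

B: How do we count the energies?

A: Barriers are counted from the reactant at its lowest located minimum; unless something else is named they are given in electronic energy, in the gas phase, at ωB97M-V/def2-TZVP//B3LYP-D3(BJ)/def2-SVP. The transition state computed for this step is the exo one.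

B: How high is the climb?

A: The calculation finds a barrier of 31.5 kcal/mol in electronic energy above the reactant at its lowest located minimum at ωB97M-V/def2-TZVP//B3LYP-D3(BJ)/def2-SVP in the gas phase. The blind forecast of 26.0 kcal/mol for the barrier in electronic energy above the reactant at its lowest located minimum at ωB97M-V/def2-TZVP//B3LYP-D3(BJ)/def2-SVP in the gas phase came out 5.5 kcal/mol too low.

B: What does zero-point energy do to that?

A: The saddle point carries a barrier of 30.0 kcal/mol in electronic energy with zero-point energy above the reactant at its lowest located minimum at ωB97M-V/def2-TZVP//B3LYP-D3(BJ)/def2-SVP in the gas phase.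

B: Enthalpy next?

A: Here the step faces a barrier of 30.1 kcal/mol in enthalpy above the reactant at its lowest located minimum at ωB97M-V/def2-TZVP//B3LYP-D3(BJ)/def2-SVP in the gas phase.

B: What is the free energy of activation, strictly?

A: It is the gap between the transition state and the reactant that enters the rate constant.

B: Its value?

A: The calculation arrives at a barrier of 30.1 kcal/mol in free energy (harmonic, 1 atm) above the reactant at its lowest located minimum at ωB97M-V/def2-TZVP//B3LYP-D3(BJ)/def2-SVP in the gas phase.

B: And the treatment of the low modes?

A: That treatment brings a barrier of 29.8 kcal/mol in free energy (low modes after Grimme, 1 atm) above the reactant at its lowest located minimum at ωB97M-V/def2-TZVP//B3LYP-D3(BJ)/def2-SVP in the gas phase.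

B: The standard state?

A: The two values there are a barrier of 30.1 kcal/mol in free energy (harmonic, 1 M) above the reactant at its lowest located minimum at ωB97M-V/def2-TZVP//B3LYP-D3(BJ)/def2-SVP in the gas phase and a barrier of 29.8 kcal/mol in free energy (low modes after Grimme, 1 M) above the reactant at its lowest located minimum at ωB97M-V/def2-TZVP//B3LYP-D3(BJ)/def2-SVP in the gas phase.

B: Where does the step lead?

A: The path ends with a 13.9 kcal/mol reaction energy in electronic energy between the minima at the two ends of the path at ωB97M-V/def2-TZVP//B3LYP-D3(BJ)/def2-SVP in the gas phase.

B: And from the method of the geometries alone?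

A: That method yields a 14.7 kcal/mol reaction energy in electronic energy between the minima at the two ends of the path at B3LYP-D3(BJ)/def2-SVP in the gas phase.

B: And once the products have parted?

A: The two sides stand at a 10.6 kcal/mol reaction energy in electronic energy between the separate, relaxed molecules of the two sides at ωB97M-V/def2-TZVP//B3LYP-D3(BJ)/def2-SVP in the gas phase. As for the overall energy of the step, the blind forecast of 6.0 kcal/mol for the reaction energy in electronic energy between the separate, relaxed molecules of the two sides at ωB97M-V/def2-TZVP//B3LYP-D3(BJ)/def2-SVP in the gas phase came out 4.6 kcal/mol too low.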